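`CCC[N+:2](=[CH2:8])[CH-:3][CH:6]=[C:5](C)[CH3:1]`

The bonds that have to be made and broken are H1-C8, which forms, and H1-C1, which breaks, in this reaction: `CCC[N+:2](=[CH2:8])[CH-:3][CH:6]=[C:5](C)[CH3:1]>>CCC[N:2]([CH3:8])/[CH:3]=[CH:6]\[C:5](C)=[CH2:1]`. The step drawn here, read from left to right, is a [1,6] shift of hydrogen from a methyl group, cis to the dipole on the far carbon of the vinyl group, to the methylene end of a vinyl azomethine ylide, giving an N-methyl-1-aminodiene. On the left stands a neutral molecule with two formal charges. N2 carries the plus charge, a propyl group and a double bond to C8, a methylene carbon with two hydrogens. N2 is also bonded to C3, which carries the minus charge and one hydrogen. C3 is joined by a single bond to C6, and C6, with one hydrogen of its own, is double-bonded to C5. C5 bears two methyl groups; one of them is C1, and H1 is one of its three hydrogens. On the right stands a neutral amine with no formal charges. N2 now holds three single bonds, to the propyl group, to C3 and to C8, and C8 has become a methyl group with the former H1 as its third hydrogen. C1 has become a methylene end with two hydrogens. C1-C5 rises to a double bond, C6-C3 rises to a double bond, C5-C6 drops to a single bond and N2-C8 drops to a single bond. As drawn, N2 and C5 stand cis on the C6-C3 double bond. One set of geometries, optimised at B3LYP-D3(BJ)/def2-SVP, serves both levels; a reaction energy is the difference between the reactant and the product, each at its lowest located minimum; the comparison is of electronic energies in the gas phase. This step's reaction energy reads -20.8 kcal/mol at B3LYP-D3(BJ)/def2-SVP and -26.3 kcal/mol at ωB97M-V/def2-TZVP; the shift is -5.5 kcal/mol. Over 127 counted steps of this class, the same change of level shifts the reaction energy by -4.5 kcal/mol in the median, by -5.7 kcal/mol to -3.3 kcal/mol in eight of ten; this step is among those counted and lies inside that span. As to a further step of the class, the class's rule gives that step's reaction energy at ωB97M-V/def2-TZVP as the one at B3LYP-D3(BJ)/def2-SVP less 4.5 kcal/mol; 1.2 kcal/mol is the margin, as far as that span reaches from the median; the margin tells how well the one level can stand in for the other in this class, not how accurate either is. For this step the rule yields -20.8 kcal/mol less 4.5 kcal/mol, that is -25.3 kcal/mol, against -26.3 kcal/mol at ωB97M-V/def2-TZVP; the difference, 1.0 kcal/mol, is inside the margin; the rule aside, 5.5 kcal/mol separates the value at B3LYP-D3(BJ)/def2-SVP from the value at ωB97M-V/def2-TZVP.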